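`C[OH:2].C[CH2:4][N:8]=O`

Four atoms make up the ring in which everything happens at the saddle point: O2, H2, C4 and N8. Methanol, `C[OH:2]`, brings O2 and H2. Nitrosoethane, `C[CH2:4][N:8]=O`, brings C4 and N8. Read from the drawn structures, the step is a swap of partners. O2-H2 breaks and C4-N8 breaks. C4-H2 forms and N8-O2 forms. The carbon that carried the nitroso group ends up with a hydrogen, which gives ethane, `CC`. The oxygen of the alcohol ends up on nitrogen, which gives methyl nitrite, `CON=O`. The nitrogen-oxygen double bond is drawn the same on both sides, and the two methyl groups look on.

Two bonds break and two bonds form, all in the same step. How high is the saddle point above the two free molecules? And how far does the number depend on the level that is asked? One convention comes ahead of any energy: barriers are counted from the separated molecules; unless something else is named they are given in electronic energy, in the gas phase, at B3LYP-D3(BJ)/def2-SVP. The saddle point and the minima on both sides were optimised there, and every other level below is a single point on those structures.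

At the geometry's own level the calculation finds a 44.8 kcal/mol barrier in electronic energy above the separated molecules at B3LYP-D3(BJ)/def2-SVP in the gas phase. The balance between the two sides is a reaction energy in electronic energy between the separate, relaxed molecules of the two sides at B3LYP-D3(BJ)/def2-SVP in the gas phase that comes to -3.4 kcal/mol.

Now the same question goes to the other levels, one name at a time. Leaving the basis set as it is, the next entry is a 48.9 kcal/mol barrier in electronic energy above the separated molecules at B3LYP/def2-SVP//B3LYP-D3(BJ)/def2-SVP in the gas phase. As for the shift, set against B3LYP-D3(BJ)/def2-SVP, B3LYP/def2-SVP//B3LYP-D3(BJ)/def2-SVP raises the barrier, counted from the separated molecules, by 4.0 kcal/mol, both in electronic energy in the gas phase. The swap itself comes with a reaction energy in electronic energy between the separate, relaxed molecules of the two sides at B3LYP/def2-SVP//B3LYP-D3(BJ)/def2-SVP in the gas phase that comes to -3.8 kcal/mol.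

What do the two levels with the other basis set say? One of them returns a 62.7 kcal/mol barrier in electronic energy above the separated molecules at M06-2X/def2-TZVP//B3LYP-D3(BJ)/def2-SVP in the gas phase. Here, set against B3LYP-D3(BJ)/def2-SVP, M06-2X/def2-TZVP//B3LYP-D3(BJ)/def2-SVP raises the barrier, counted from the separated molecules, by 17.9 kcal/mol, both in electronic energy in the gas phase. For the two sides of the equation it has a reaction energy in electronic energy between the separate, relaxed molecules of the two sides at M06-2X/def2-TZVP//B3LYP-D3(BJ)/def2-SVP in the gas phase that comes to 2.1 kcal/mol.

The remaining level yields a 59.8 kcal/mol barrier in electronic energy above the separated molecules at ωB97M-V/def2-TZVP//B3LYP-D3(BJ)/def2-SVP in the gas phase. Beside it stands a reaction energy in electronic energy between the separate, relaxed molecules of the two sides at ωB97M-V/def2-TZVP//B3LYP-D3(BJ)/def2-SVP in the gas phase that comes to 0.2 kcal/mol. For this saddle point, set against B3LYP-D3(BJ)/def2-SVP, ωB97M-V/def2-TZVP//B3LYP-D3(BJ)/def2-SVP raises the barrier, counted from the separated molecules, by 14.9 kcal/mol, both in electronic energy in the gas phase.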